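Before any energy is trusted, what do the drawn structures say? The reactant `C=[C:1]([C:7](C)=O)[C:5](N)=[CH2:9]` carries on C1 a terminal methylene group, the acetyl carbon C7 and the carbon C5. C5 bears an amino group and is double-bonded to the methylene carbon C9. C7 holds a methyl group and the carbonyl oxygen.

In the product `C=[C:1]=[C:5](N)[CH2:9][C:7](C)=O` the acetyl group sits on C9. To get there, the C7-C1 bond breaks and the C7-C9 bond forms. C1-C5 rises to a double bond, and C5-C9 drops to a single bond. C1 then stands in the middle of two cumulated double bonds, and the amino group remains on C5. At the saddle point the reacting atoms C1, C5, C9 and C7 form a ring of four atoms.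

The geometries of the saddle point and of the minima on both sides were optimised at B3LYP-D3(BJ)/def2-SVP; the other levels are single points on those geometries. What has to be fixed before a barrier means anything? The convention: what follows is electronic energy at B3LYP-D3(BJ)/def2-SVP in the gas phase wherever nothing else is named, with each barrier counted from the minimum at the reactant end of the path.

How far does the barrier differ from one level to another? For the one level, set against B3LYP-D3(BJ)/def2-SVP, M06-2X/def2-TZVP//B3LYP-D3(BJ)/def2-SVP raises the barrier, counted from the minimum at the reactant end of the path, by 3.0 kcal/mol, both in electronic energy in the gas phase. For the other, set against B3LYP-D3(BJ)/def2-SVP, ωB97M-V/def2-TZVP//B3LYP-D3(BJ)/def2-SVP raises the barrier, counted from the minimum at the reactant end of the path, by 2.3 kcal/mol, both in electronic energy in the gas phase.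

How high is the barrier itself at each level? Taken in the same order of levels, on the geometries optimised at B3LYP-D3(BJ)/def2-SVP, the saddle point's and those of the minima on both sides, the barrier in electronic energy above the minimum at the reactant end of the path in the gas phase comes to 58.1 kcal/mol at B3LYP-D3(BJ)/def2-SVP, 61.1 kcal/mol at M06-2X/def2-TZVP and 60.4 kcal/mol at ωB97M-V/def2-TZVP.

What does the acetyl shift cost between the two minima? At the geometry's own level the calculation finds a reaction energy of 15.7 kcal/mol in electronic energy between the minima at the two ends of the path at B3LYP-D3(BJ)/def2-SVP in the gas phase. The next level yields a reaction energy of 14.1 kcal/mol in electronic energy between the minima at the two ends of the path at M06-2X/def2-TZVP//B3LYP-D3(BJ)/def2-SVP in the gas phase. The third comes to a reaction energy of 14.3 kcal/mol in electronic energy between the minima at the two ends of the path at ωB97M-V/def2-TZVP//B3LYP-D3(BJ)/def2-SVP in the gas phase.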